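`Fc1ccc([C:1]#[N+:9][CH2-:8])cc1.Fc1ccc([C:6]#[CH:2])cc1`

A para-fluorophenyl group sits on C1 of the ylide and another on C6 of the alkyne, and both of these carbons are reacting atoms: `Fc1ccc([C:1]#[N+:9][CH2-:8])cc1.Fc1ccc([C:6]#[CH:2])cc1>>Fc1ccc([C:1]2=[N:9][CH2:8][CH:2]=[C:6]2c2ccc(F)cc2)cc1`. As drawn, from left to right, this step is a 1,3-dipolar cycloaddition of a nitrile ylide to an alkyne.

What is the ylide on the left? Its reacting part is a chain of three heavy atoms, C1, N9 and C8. C1 is joined to N9 by a triple bond, and N9 bears a formal positive charge. A single bond links N9 to C8, a methylene end with two hydrogens and a formal negative charge.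

What is the alkyne beside it? It is a terminal alkyne. C6 and C2 share a triple bond, and C2 is the end of the chain, with one hydrogen on it.

What stands on the right? It is one neutral molecule with no formal charges, built on a five-membered ring of four carbons and one nitrogen. The ring runs C1, N9, C8, C2, C6 and back to C1, with a carbon-nitrogen double bond at C1 and a carbon-carbon double bond at C6.

Which end of the ylide is bonded to which end of the alkyne? Two bonds form. C1-C6 is a new bond between the two carbons that bear the aryl groups. C8-C2 is a new bond between the methylene end and the terminal alkyne carbon.

What is gone from the left side? The carbon-nitrogen triple bond of the ylide and the triple bond C6-C2 are both double bonds in the product.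

Each reaction energy is taken between the separate, relaxed molecules of the two sides; the energies are electronic, in the gas phase; the geometries come from B3LYP-D3(BJ)/def2-SVP and stay the same at both levels. At B3LYP-D3(BJ)/def2-SVP this step's reaction energy is -90.8 kcal/mol; at B3LYP-D3(BJ)/def2-TZVP it is -85.4 kcal/mol, a shift of +5.4 kcal/mol. Among the 296 steps counted for this class, the median shift is +5.6 kcal/mol and eight of ten fall between +5.1 kcal/mol and +6.4 kcal/mol; among those counted, this step lies inside that span. With a further step of this class in hand, its reaction energy at B3LYP-D3(BJ)/def2-SVP plus 5.6 kcal/mol stands for the one at B3LYP-D3(BJ)/def2-TZVP, give or take 0.8 kcal/mol, that span's farthest reach from its median; what the margin covers is the shift's spread among the counted steps, not the error of either level. Applied to this step, the rule turns -90.8 kcal/mol into -85.2 kcal/mol (plus 5.6 kcal/mol); at B3LYP-D3(BJ)/def2-TZVP the calculation gives -85.4 kcal/mol; the two values lie 0.2 kcal/mol apart, inside the margin. With the geometries unchanged, a better level, ωB97M-V/def2-TZVP, gives this step a reaction energy of -94.8 kcal/mol.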